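Start with the neighbours of the moving bond, labelled in this drawing: `COc1cccc(/C=C/C(=O)O[CH2:6][c:7]2c(=O)[nH]c3ccc(Cl)[cH:8][c:4]3[c:1]2-[c:10]2[c:3]([Cl:9])ccc[cH:5]2)c1` Around C1-C10, C4 belongs to a fused ring, C7 bears a methylene carbon, C5 bears a hydrogen and C3 bears a chlorine. No bond forms or breaks: this is the passage of two joined aromatic rings through one plane. Going through the plane brings C7 past C5 and C4 past C3. A second flat form, C7 beside C3, was left out. The ring system on C1 is a quinolinone, a six-membered lactam ring fused to a benzene ring that carries a chlorine of its own, on the carbon next to the one bearing H8. The aryl ring on C10 has the chlorine on C3 as its only substituent. From the methylene on C7, an ester oxygen leads to a cinnamate chain that ends in a benzene ring with a methoxy group. OrbMol v2, a neural network potential, gave the geometries and energies.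

The forecaster began from the drawing and saw contacts on every side of the axis, which pointed to a start with the rings almost at right angles, offset a little because the chlorine and the methylene side chain differ in size. The forecaster judged this passage the easier one, since the chlorine never met the methylene directly. Even so, it reckoned that severe contacts arrived together, the chlorine on C3 squeezing past H8 and H5 passing the methylene on C7, with the chlorine against H8 the worse of them. It noted that the chlorine on the next ring position propped H8 from behind, leaving that hydrogen little freedom to bend away. Some relief seemed available, from splaying the C1-C10 bond, bending both rings out of plane and turning the side chain so that its oxygen pointed away. That placed the barrier, in its view, well below a fully substituted axis and above a plain biaryl with fewer ortho groups. The ring carbonyl, the nitrogen and the cinnamate tail were set aside as too remote to matter.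

Take the shape first. The twist about C1-C10 moves from about 75° through 16° at the top to about 85°. The guess for the twist at the start, 85°, lay about 10° too wide. Now look at the contacts the forecaster worried about. Where C7 passes C5, the nearest approach is H6···H5 at 1.95 Å. Where C4 passes C3, H8···Cl9 closes to 2.44 Å at the top. The bond itself and the angle beside it come next. C1-C10 goes from 1.49 Å at the outset to 1.51 Å at the top and to 1.49 Å at the finish. The angle C7-C1-C10 is 121° at all three points. The torsion C7-C1-C10-C3 measures 169° at the top. The potential learned to reproduce ωB97M-V/def2-TZVPD energies and forces. Now the cost of the whole motion. The measure is electronic energy in the gas phase, the zero the starting minimum. The calculation found a climb of 36.3 kcal/mol to the saddle point. Only one starting conformer was followed. On the barrier the forecaster said 25.0 kcal/mol, which is 11.3 kcal/mol too low. End minus start comes to 0.9 kcal/mol, and the two count as level.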